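At the reacting atoms of `Fc1ccc([N:3]=[N+:9]=[N-:5])cc1.C[C:2](C)=[CH2:8]>>C[C:2]1(C)[N:3](c2ccc(F)cc2)[N:9]=[N:5][CH2:8]1`, the drawing places an aryl ring on N3 and two methyl groups on C2, while C8 carries two hydrogen atoms. The step drawn here, read from left to right, is a 1,3-dipolar cycloaddition of an azide to an alkene. The azide `[N-:5]=[N+:9]=[N:3]c1ccc(F)cc1` is a chain of three nitrogen atoms, N3, N9 and N5, bonded through N3 to a phenyl ring that bears a fluorine atom para to N3. N9 has a positive formal charge and N5 a negative one, and N5 carries no substituent. The alkene `[CH2:8]=[C:2](C)C` has its double bond between C2 and C8. The left side is two separate molecules, the right side one. The product `C[C:2]1(C)[CH2:8][N:5]=[N:9][N:3]1c1ccc(F)cc1` carries no formal charges and holds a five-membered ring of three nitrogen atoms and two carbon atoms, with the aryl ring as its substituent on nitrogen. Two bonds form, N3-C2 and N5-C8, and these close the ring. C2-C8 drops to a single bond, and N3-N9 drops to a single bond. No pair of atoms bonded on the left side is parted on the right. The double bond of the ring lies between N5 and N9. By reaction energy is meant the difference between the separate, relaxed molecules of the two sides; only the level of the energy changes: the geometries are those of B3LYP-D3(BJ)/def2-SVP; all energies are electronic energies in the gas phase. From B3LYP/def2-SVP to B3LYP-D3(BJ)/def2-SVP this step's reaction energy goes from -16.5 kcal/mol to -25.2 kcal/mol: a shift of -8.7 kcal/mol. Over 636 counted steps of this class, the shift has its median at -7.5 kcal/mol; -9.2 kcal/mol to -6.0 kcal/mol holds eight of ten; among those counted, this step lies inside that span. As to a further step of the class, the reaction energy at B3LYP-D3(BJ)/def2-SVP is estimated as the one at B3LYP/def2-SVP less 7.5 kcal/mol, usually to within 1.7 kcal/mol, that span's farthest reach from its median; such a margin covers the move from one level to the other and says nothing of the error left at the second. This step by the rule: -16.5 kcal/mol less 7.5 kcal/mol comes to -24.0 kcal/mol, against -25.2 kcal/mol at B3LYP-D3(BJ)/def2-SVP; the difference, 1.2 kcal/mol, is inside the margin.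

How often such an estimate holds was counted on some computed cases of the class; for further cases it may hold less often.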